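`C[C@@H]1C[C:2](=[O:7])c2cc(-c3ccccc3)ccc21.[FeH2:1]<-1<-2(<-[C-]#[O+])<-[P:4](C)(CC[NH:8]2CC[P:3]1(C)C)C`

Begin with what stays the same on both sides of the step: the fused rings of the ketone stay whole, with a methyl group on the five-membered ring and a phenyl group on the six-membered ring, H1a stays on Fe1, and H8 stays on N8. Here is the step: `C[C@@H]1C[C:2](=[O:7])c2cc(-c3ccccc3)ccc21.[FeH2:1]<-1<-2(<-[C-]#[O+])<-[P:4](C)(CC[NH:8]2CC[P:3]1(C)C)C>>C[C@@H]1C[C@H:2]([O-:7])c2cc(-c3ccccc3)ccc21.[FeH+:1]<-1<-2(<-[C-]#[O+])<-[NH:8](CC[P:3]1(C)C)CC[P:4]2(C)C`

What sits on the metal? At the start Fe1 bears carbon monoxide and an amine pincer with two dimethylphosphino arms. Fe1 also carries H1a and H1b. Both energies and geometries were computed with a neural network potential, OrbMol v2. The complex was taken as a singlet throughout. The two drawn molecules form one complex at the start. What happens here is a hydride transfer from iron to a carbonyl carbon, which gives an ion pair. By the drawing, C2-H1b forms, and Fe1-H1b breaks.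

The forecaster was given the structures, the type of step, the method and a remark on the start, and no number. The forecaster reasoned that H1a, a very strong donor, left H1b unusually hydridic and weakly held, and that the two electron-rich dimethylphosphino arms kept the neutral iron a powerful hydride donor despite what the carbon monoxide withdrew. H8 on N8 was taken to hydrogen-bond to O7 from the start, and ever more strongly as charge built on oxygen, which made charge separation affordable in the gas phase. The aryl ring was judged to make C2 somewhat less electrophilic, yet the small methyl groups on phosphorus and the rigid five-membered ring left the carbonyl open to approach. With an activated hydride and an assisted oxygen, the forecaster pictured a low barrier. The end was seen as a contact ion pair of a cationic iron hydride with an empty site and an alkoxide, still mildly uphill, as the separated charge and the lost carbonyl pi bond had to be paid for. The forecaster judged that an uphill step pointed to a somewhat late saddle point, with Fe1-H1b well stretched and H1b well on its way to C2.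

Now to the calculation. Where does the hydrogen stand at the top of the climb? C2-H1b comes to 1.56 Å at the saddle point, and Fe1-H1b is 1.64 Å in the transition structure. The guess of 1.60 Å for C2-H1b at the saddle point proved 0.04 Å too long, and on Fe1-H1b in the transition structure the forecaster offered 1.70 Å, which is 0.06 Å too long. And the oxygen? O7···H8 is 1.97 Å at the saddle, and N8-H8 is 1.03 Å at the saddle point. At the transition state O7-C2 measures 1.25 Å. And the other ties to the metal? At the saddle point Fe1-H1a stands at 1.54 Å. Fe1-P4 stands at 2.20 Å at the saddle point, and Fe1-P3 is 2.17 Å at the saddle point.

What about the energies? OrbMol v2 was fitted to ωB97M-V/def2-TZVPD; a small network trained at that level on like steps corrected the electronic energies. Zero-point energy is left out of the electronic energies, while a hydrogen moves in this step. Gas-phase electronic energy is meant, measured from the starting minimum. The step climbs to a saddle point 7.7 kcal/mol above the start. Only one starting conformer and arrangement of the partners was followed. The forecast of 10.0 kcal/mol for the barrier lay 2.3 kcal/mol too high. Counted from the start, the final form is 6.5 kcal/mol higher, and the guess of 5.0 kcal/mol for the end minus the start turned out 1.5 kcal/mol too low. Your subtraction leaves 1.2 kcal/mol for the reverse step. One barrier of the step, forward or back, is near the method's error.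

How does the step finish? The step ends at an ion pair, in which O7 is held by H8 on N8. At the end H1b still bridges to Fe1, though no bond is drawn. No bond lengths are given for the start and the end, as too few were checked.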